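`F[C:1]1=[CH:2][C@@H:3](c2ccccc2)[N:8]=[N:7][CH2:4]1`

What stands at the reacting atoms? C3 carries a phenyl group and one hydrogen, and it is a stereocentre as drawn. C4 is a methylene carbon, and its neighbour C1 carries a fluorine. The reaction as drawn is `F[C:1]1=[CH:2][C@@H:3](c2ccccc2)[N:8]=[N:7][CH2:4]1>>F[C:1](/[CH:2]=[CH:3]/c1ccccc1)=[CH2:4].[N:8]#[N:7]`.

The step drawn here, read from left to right, is a retro-Diels-Alder loss of dinitrogen from a 3,6-dihydropyridazine to a diene.

What is each molecule? The reactant `F[C:1]1=[CH:2][C@@H:3](c2ccccc2)[N:8]=[N:7][CH2:4]1` is a six-membered ring, read round as C1, C2, C3, N8, N7, C4, with one double bond between C1 and C2 and another between the two nitrogens. The product side holds two separate molecules. One is dinitrogen, `[N:8]#[N:7]`, made of N7 and N8. The other is the open-chain diene `[CH2:4]=[C:1](F)/[CH:2]=[CH:3]/c1ccccc1`, a chain of four carbons running C4, C1, C2, C3, with the methylene end at C4 and the phenyl group on C3 at the other end. Its double bond at C3 is drawn trans, and C3 is no longer a stereocentre.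

Which bonds are gone, and which are new? C3-N8 breaks and C4-N7 breaks, which opens the ring at two places and frees the nitrogen pair. No bond forms between atoms that were apart in the reactant. C3-C2 rises to a double bond, and C1-C4 rises to a double bond. C2-C1 drops to a single bond. N7-N8 rises to a triple bond.

The comparison is of electronic energies in the gas phase; reaction energies are differences between the separate, relaxed molecules of the two sides; one set of geometries, optimised at B3LYP-D3(BJ)/def2-SVP, serves both levels.

For this step the calculation gives a reaction energy of -46.1 kcal/mol at B3LYP/def2-SVP and of -39.9 kcal/mol at B3LYP-D3(BJ)/def2-SVP; the shift is +6.2 kcal/mol.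

For this class (345 counted steps), the median shift is +3.9 kcal/mol, with eight of ten between +3.3 kcal/mol and +5.6 kcal/mol; this step is among those counted and lies over that span.

Given a further step of the class, its reaction energy at B3LYP/def2-SVP plus 3.9 kcal/mol stands for the one at B3LYP-D3(BJ)/def2-SVP, usually to within 1.7 kcal/mol (how far that span reaches from its median); such a margin covers the move from one level to the other and says nothing of the error left at the second.

This step by the rule: -46.1 kcal/mol plus 3.9 kcal/mol comes to -42.2 kcal/mol, against -39.9 kcal/mol at B3LYP-D3(BJ)/def2-SVP; the two values lie 2.3 kcal/mol apart, outside the margin.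

How often such an estimate holds was counted on some computed cases of the class; for further cases it may hold less often.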